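`COC(=O)[CH:5]=[N+:8]=[N-:6].COB(OC)[C:9]#[CH:4]`

Let us draw the ring in which everything happens: five atoms, C5, N8, N6, C4 and C9. Three of them come from the diazo ester `COC(=O)[CH:5]=[N+:8]=[N-:6]`, where C5 carries the ester group and a hydrogen, N8 sits in the middle with a formal positive charge, and N6 is the terminal nitrogen with the formal negative charge. The other two come from the alkyne `COB(OC)[C:9]#[CH:4]`, where C9 carries the boron with its two methoxy groups and C4 is the terminal carbon with its hydrogen.

Now the product, `COB(OC)[C:9]1=[CH:4][N:6]=[N:8][C@H:5]1C(=O)OC`. Reading it against the two reactants, C5-C9 forms and N6-C4 forms, and these two close the ring. Inside each partner a drawn multiple bond steps down. C5-N8 drops to a single bond. The triple bond C9-C4 becomes the ring's double bond, and the formal charges on the two nitrogens are gone. C5 ends up as a tetrahedral carbon holding the ester group, next to the boron-bearing C9.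

So we have questions for the path. Where in the stretch of bond changes does the saddle point lie? How long are the two new bonds there? How high is it? And does the path go through in one sweep or pause somewhere?

We need conventions on the board: bond orders are Wiberg bond orders in the IAO basis, and the level is B3LYP-D3(BJ)/def2-SVP in the gas phase and the energies are given in electronic energy, unless something else is named; a barrier is counted from the complex of the two partners.

On the shape of the path, the path has a single stage. We can therefore walk from the reactant end to the product end and simply stop where there is something to look at.

We stop at the top and look at the two gaps across the ring, carbon to carbon on one side and nitrogen to carbon on the other. In the calculation, 38% into the stretch of the path in which the bonds change, the electronic energy at B3LYP-D3(BJ)/def2-SVP in the gas phase stands at 22.0 kcal/mol above the complex of the two partners; C5-C9 is 2.28 Å long (bond order 0.30), N6-C4 is 2.07 Å long (0.38). As for the position of this point, judged by how far the bond changes have come, the transition state is early.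

How high is that on the two energy scales we have? The geometry's own level yields a 22.0 kcal/mol barrier in electronic energy above the complex of the two partners at B3LYP-D3(BJ)/def2-SVP in the gas phase. The single-point refinement on the same geometry comes out as a 24.8 kcal/mol barrier in electronic energy above the complex of the two partners at ωB97M-V/def2-TZVP//B3LYP-D3(BJ)/def2-SVP in the gas phase.

Where does each new bond pass its midpoint? The computed bond orders say that C5-C9 reaches half of its change at 54% of the stretch of the path in which the bonds change, and that N6-C4 reaches half of its change at 50% of that stretch.

What remains is the product end. There we look at the same two contacts, now as ring bonds, and at where the energy stands relative to our starting complex. At the end of the walk, 100% into the stretch of the path in which the bonds change, the electronic energy at B3LYP-D3(BJ)/def2-SVP in the gas phase stands at 23.3 kcal/mol below the complex of the two partners; C5-C9 is 1.57 Å long (bond order 0.94), N6-C4 is 1.47 Å long (1.06).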